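`C[C:7](C)=[O+:2][O-:5].Clc1ccccc1C[SH:3]`

Two bonds to make, C7-S3 and O5-H3, and one to break, S3-H3, in `C[C:7](C)=[O+:2][O-:5].Clc1ccccc1C[SH:3]>>C[C:7](C)([O:2][OH:5])[S:3]Cc1ccccc1Cl`. As drawn, from left to right, this step is an addition of the S-H bond of a single thiol molecule across a carbonyl oxide, computed in the gas phase. Partner A is `C[C:7](C)=[O+:2][O-:5]`, which bears O2, O5 and C7, and partner B is `[SH:3]Cc1ccccc1Cl`, which bears S3 and H3.

Reading the drawing: C7 carries two methyl groups and a double bond to O2, O2 has the formal plus charge, and O5 at the end of the chain has the formal minus charge. S3 carries H3 and a methylene group, and that methylene sits on a benzene ring with a chlorine on the neighbouring ring carbon. On the product side, C7-O2 drops to a single bond, the former H3 sits on O5, and C7 holds both O2 and S3.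

Open points for later me: does H3 cross over while S3 reaches C7, or does one event come apart from the other? Where on the way to the product does the saddle point lie? Which partner gives electrons, and what does it cost to bend each partner into shape?

Start with the geometry. The path opens with S3-H3 at 1.38 Å at the reactant end of the path. The optimised saddle point has C7-S3 at 2.71 Å and O5-H3 at 1.41 Å and S3-H3 at 1.52 Å at the transition state.

How far has each bond come? Bond orders are Wiberg bond orders in the IAO basis and charges are IAO charges, at B3LYP-D3(BJ)/def2-SVP. C7-S3 has made 24% of its change in bond order at the transition state, O5-H3 has made 31% of its change in bond order, and S3-H3 has made 29% of its change in bond order. Averaged up, the three forming and breaking bonds have made 28% of their change in bond order on average, and the saddle point is early. The link between C7 and O2 stands at a C7-O2 bond order of 1.39 at the transition state.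

Now the question of the hydrogen. Along the path O5-H3 and S3-H3 change together, and along the path the bonds change in one stage. The saddle point has a single imaginary frequency of 603i cm-1. In that motion the hydrogen's new partner stands out: of the stretching of the three forming and breaking bonds in the imaginary mode, O5-H3 makes up 63%.

Which way does charge go? Partner A has given up 0.04 e of charge at the transition state, and partner B has taken up 0.04 e of charge at the transition state.

On to energies. Unless something else is named, an energy here is an electronic energy at ωB97X-D/def2-SVP on geometries from B3LYP-D3(BJ)/def2-SVP in the gas phase and a barrier is counted from the complex of the two partners. What does the bending cost? The electronic distortion energy of partner A at B3LYP-D3(BJ)/def2-SVP in the gas phase, 9.8 kcal/mol, is larger than that of partner B, 7.5 kcal/mol. Against that cost stands an electronic interaction energy of -28.3 kcal/mol between the two distorted partners at the transition state at B3LYP-D3(BJ)/def2-SVP in the gas phase.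

How high is the climb? The calculation gives a barrier of 5.5 kcal/mol in electronic energy above the complex of the two partners at ωB97X-D/def2-SVP//B3LYP-D3(BJ)/def2-SVP in the gas phase.

Where does the step end? The path closes with a reaction energy that comes to -29.4 kcal/mol in electronic energy between the minima at the two ends of the path at ωB97X-D/def2-SVP//B3LYP-D3(BJ)/def2-SVP in the gas phase.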